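`Cl[C:3]([CH:6]=[C:1]=[O:7])=[O:10].FC(F)(F)[C:2]#[CH:4]`

Notes to self on this step. C3 carries the chlorine and the carbonyl oxygen O10, and it links through C6 to the ketene carbon C1, which holds O7. On the alkyne, C2 carries the trifluoromethyl group and C4 is the terminal carbon with its hydrogen.

The reaction as drawn: `Cl[C:3]([CH:6]=[C:1]=[O:7])=[O:10].FC(F)(F)[C:2]#[CH:4]>>FC(F)(F)[c:2]1[c:1](=[O:7])[cH:6][c:3](Cl)[o:10][cH:4]1`

As drawn, from left to right, this step is a [4+2] cycloaddition of an alpha-oxoketene with an alkyne to a 4H-pyran-4-one.

Two bonds form, C1-C2 and O10-C4, and they close a six-membered ring of O10, C3, C6, C1, C2 and C4. C3 keeps its chlorine and C1 keeps O7.

Now the forecaster's reasoning from these structures. The forecaster reasoned that C1 would be strongly electrophilic. It thought the chloroformyl group on C6 would deepen that electron deficiency. It reasoned that the trifluoromethyl group would polarize the triple bond. It expected C4 to be the more electrophilic end and C2 the end better able to donate toward an electrophile. The forecaster concluded that C1-C2 would form ahead of O10-C4. It expected O10 to close onto C4 further along the path. The forecaster judged that both events would be staged within one passage because both partners would be electron-poor. The forecaster argued that an alkyne would be a poorer partner than an alkene because the ring would have to bend the linear triple bond. It expected no strong donor help from the trifluoromethyl group. It concluded that the transition state would sit near the middle of the path.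

Conventions for my numbers: energies are given in electronic energy at B3LYP-D3(BJ)/def2-SVP in the gas phase, unless something else is named, and a barrier is counted from the complex of the two partners. Also, by bond order is meant the Wiberg bond order in the IAO basis, by charge the IAO charge.

The two distances to watch are O10-C4 and C1-C2. 3% into the stretch of the path in which the bonds change, the electronic energy at B3LYP-D3(BJ)/def2-SVP in the gas phase stands at 15.8 kcal/mol above the complex of the two partners; O10-C4 is 2.34 Å long (bond order 0.06), C1-C2 is 2.54 Å long (0.07).

Where does the transition state lie? The transition state lies at 37% of the stretch of the path in which the bonds change. The blind forecast that the transition state would be central does not hold: judged by how far the bond changes have come at the transition state, 25% on average (under 40% early, over 60% late), the transition state is early; the per cent of the stretch says where it lies on the way, which is another measure.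

The climb to this transition state comes out as a barrier in electronic energy above the complex of the two partners at ωB97M-V/def2-TZVP//B3LYP-D3(BJ)/def2-SVP in the gas phase that comes to 28.7 kcal/mol. Beside it stands a barrier in electronic energy above the complex of the two partners at B3LYP-D3(BJ)/def2-SVP in the gas phase that comes to 22.7 kcal/mol. The blind forecast of 24.0 kcal/mol for the barrier in electronic energy above the complex of the two partners at B3LYP-D3(BJ)/def2-SVP in the gas phase was 1.3 kcal/mol too high, which counts as a hit.

Do C1-C2 and O10-C4 change together or one after the other? C1-C2 reaches half of its change at 52% of the stretch of the path in which the bonds change, and O10-C4 reaches half of its change at 60% of that stretch. The blind forecast that C1-C2 would change before O10-C4 along the path has the numbers leaning its way: they put C1-C2 ahead, though not by enough on every measure for a firm call.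

Back to the atoms O10, C4, C1 and C2 on the way down from the transition state. 49% into the stretch of the path in which the bonds change, the electronic energy at B3LYP-D3(BJ)/def2-SVP in the gas phase stands at 20.4 kcal/mol above the complex of the two partners; O10-C4 is 2.00 Å long (bond order 0.38), C1-C2 is 1.98 Å long (0.48).

At 49% of that stretch the path is not yet at its end: the energy there lies 70.3 kcal/mol above the minimum at the product end of the path. The step has a -49.9 kcal/mol reaction energy in electronic energy between the minima at the two ends of the path at B3LYP-D3(BJ)/def2-SVP in the gas phase.

And how many stages does the path have? The blind forecast that the path would run in one stage holds: the path runs in one stage.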